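Which bonds change in the step `C=C/[CH:8]=[N+:3](/C)[O-:7].CC[C:9](C)=[CH2:2]>>C=C[C@H:8]1[N:3](C)[O:7][CH2:2][C@@:9]1(C)CC`, where on its path does the transition state lie, and how high is the barrier?

C8-C9 and O7-C2 are the two bonds that have to be made. C8-N3 drops to a single bond, and C9-C2 drops to a single bond. The step drawn here, read from left to right, is a 1,3-dipolar cycloaddition of a nitrone to an alkene.

On the left stands `C=C/[CH:8]=[N+:3](/C)[O-:7]`. C8 carries a vinyl group and a hydrogen and is double-bonded to N3. N3 carries a methyl group and O7, and it is drawn as a nitrogen cation, with O7 as an oxygen anion. Beside it stands `CC[C:9](C)=[CH2:2]`. C9 bears a methyl group and an ethyl group, and C2 is the methylene end of the double bond.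

The right side is `C=C[C@H:8]1[N:3](C)[O:7][CH2:2][C@@:9]1(C)CC`. There the atoms C8, N3, O7, C2 and C9 make up a ring of five atoms. C9 has the methyl group, the ethyl group, C8 and C2 as its neighbours, the vinyl group stays on C8, and N3 keeps its methyl group.

Two things are open: where the transition state lies and how high it stands.

Throughout, the level is B3LYP-D3(BJ)/def2-SVP in the gas phase, the energies are given in electronic energy and a barrier is counted from the complex of the two partners, unless something else is named. In the same way, charges are IAO charges and bond orders are Wiberg bond orders in the IAO basis.

The atoms to watch are C8 and C9 in one pair, O7 and C2 in the other: at 2% of the stretch of the path in which the bonds change, the electronic energy at B3LYP-D3(BJ)/def2-SVP in the gas phase is 8.2 kcal/mol above the complex of the two partners, with C8-C9 at 2.78 Å (bond order 0.04), O7-C2 at 2.45 Å (0.07).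

Where does the transition state lie? The transition state lies at 52% of the stretch of the path in which the bonds change. At this saddle point the reacting atoms C8, N3, O7, C2 and C9 form a ring of five atoms, and the shape is endo, with methyl as the reference group.

How high is the barrier? The climb comes out as a 22.2 kcal/mol barrier above the complex of the two partners, in electronic energy at B3LYP-D3(BJ)/def2-SVP in the gas phase. Beside it stands a 25.2 kcal/mol barrier above the complex of the two partners, in electronic energy at ωB97M-V/def2-TZVP//B3LYP-D3(BJ)/def2-SVP in the gas phase.

How far have the bond changes come at this saddle point? Judged by how far the bond changes have come at the transition state, 43% on average (under 40% early, over 60% late), the transition state is central; the per cent of the stretch says where it lies on the way, which is another measure. The path runs in one stage.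

Turn again to the atom pairs C8-C9 and O7-C2: at 75% of the stretch of the path in which the bonds change, the electronic energy at B3LYP-D3(BJ)/def2-SVP in the gas phase is 14.1 kcal/mol above the complex of the two partners, with C8-C9 at 1.96 Å (bond order 0.68), O7-C2 at 1.72 Å (0.75). The path goes on beyond the point at 75% of that stretch: the energy there is still 28.7 kcal/mol above the minimum at the product end of the path. The calculation finds a reaction energy that comes to -14.6 kcal/mol between the minima at the two ends of the path, in electronic energy at B3LYP-D3(BJ)/def2-SVP in the gas phase.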